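Where between reactant and product does the transition state of this step lie? You have the answer once you have followed each bond, so look at the drawing: `CC(C)[C:6]1=[CH:1][S:3][C@H:8]1C>>CC(C)/[C:6]([CH:1]=[S:3])=[CH:8]\C`.

As drawn, from left to right, this step is a four-electron ring opening of a 2H-thiete.

What can you read off the structures? The ring has four atoms: C1, S3, C8 and C6. C6 carries the isopropyl group, C8 carries the methyl group, and C1 carries a hydrogen. One bond is drawn as broken, S3-C8, and none is drawn as new. You can also see that C1-C6 drops to a single bond, while S3-C1 and C6-C8 each rise to a double bond. So how long is the breaking bond at the saddle point, and what have the other three bonds done by then?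

The optimised structures have S3-C8 measuring 1.89 Å at the reactant end of the path and S3-C8 measuring 2.47 Å at the transition state. Before you compare bonds, note that the bond orders are of Wiberg's kind, in the IAO basis and the charges are IAO charges, at B3LYP-D3(BJ)/def2-SVP. For the breaking bond, S3-C8 stands at 48% of its change in bond order at the transition state, with a bond order of 0.57 for S3-C8. The other three bonds appear in the same structure, with a bond order of 1.37 for S3-C1, a bond order of 1.28 for C6-C8 and a bond order of 1.55 for C1-C6.

Which end of the breaking bond takes up electrons? At the sulfur end, the calculation runs from S3 with a charge of 0.07 e at the reactant end of the path to S3 with a charge of -0.09 e at the transition state. At the carbon end, you find C8 with a charge of -0.13 e at the reactant end of the path and then C8 with a charge of -0.02 e at the transition state.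

So, back to our question: the transition state is central, and along the path the bonds change in one stage.

How high is the climb? Keep this convention in mind: what follows is electronic energy at ωB97X-D/def2-SVP on geometries from B3LYP-D3(BJ)/def2-SVP in the gas phase, with each barrier counted from the minimum at the reactant end of the path, wherever nothing else is named. The calculation gives a barrier of 28.0 kcal/mol at ωB97X-D/def2-SVP//B3LYP-D3(BJ)/def2-SVP in the gas phase, in electronic energy, above the minimum at the reactant end of the path.

Does a continuum medium move that climb? Here, going from the gas phase to the SMD (solvation model based on density) continuum model of acetonitrile at B3LYP-D3(BJ)/def2-SVP, in electronic energy, lowers the barrier, counted from the reactant at its lowest located minimum, by 1.8 kcal/mol. Next, going from the gas phase to the SMD (solvation model based on density) continuum model of toluene at B3LYP-D3(BJ)/def2-SVP, in electronic energy, moves the barrier, counted from the reactant at its lowest located minimum, by 1.0 kcal/mol: the two values count as about the same.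

And where does the step end? You arrive at a reaction energy of -1.0 kcal/mol at ωB97X-D/def2-SVP//B3LYP-D3(BJ)/def2-SVP in the gas phase, in electronic energy, between the minima at the two ends of the path.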